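Take the reaction as drawn, `CC(C)O[CH2:7][C:3](=O)[CH:8]=[N+:9]=[N-:5]>>CC(C)O[CH2:7][CH:8]=[C:3]=O.[N:9]#[N:5]`, and you can list the bonds at once: C7-C8 has to form, while C7-C3 and C8-N9 have to break. What do you see on the left? A chain: an isopropyl group on an ether oxygen, that oxygen on the methylene carbon C7, C7 on the carbonyl carbon C3, C3 on the diazo carbon C8, C8 on N9, and N9 on N5. Formal charges? N9 carries the plus, N5 the minus, and C8 bears one hydrogen. The isopropyl group and the ether oxygen take part in none of the bond changes. Now look at the right side. Where does C7 end up? On C8: the methylene carbon has changed its neighbour, and it takes the isopropoxy group along with it. C3 begins with three neighbours, namely its oxygen, C7 and C8, and ends with two, its oxygen and C8. C3-C8 rises to a double bond, so C8, C3 and the oxygen make up the cumulated chain of a ketene. And the nitrogens? N9 and N5 leave as a neutral molecule of their own, and N9-N5 rises to a triple bond. Count it up for yourself: one bond forms, two break and two gain order, and one molecule on the left gives two on the right. How high is the barrier to all of this?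

Each number in a solvent rests on single points at the gas-phase geometries, in electronic energy at B3LYP-D3(BJ)/def2-SVP, and is set against the gas phase; the barrier is counted from the minimum at the reactant end of the path; up to 0.5 kcal/mol counts as about the same. For the passage from the diazo ketone to the ketene and dinitrogen, the calculation finds a barrier of 43.8 kcal/mol in the gas phase. This saddle point joins `CC(C)O[CH2:7][C:3](=O)[CH:8]=[N+:9]=[N-:5]` on one side to `CC(C)O[CH2:7][CH:8]=[C:3]=O` and `[N:9]#[N:5]` on the other. The conductor-like model lowers the barrier by 0.5 kcal/mol in acetonitrile and lowers it by 0.3 kcal/mol in toluene: both count as about the same as in the gas phase. SMD lowers the barrier by 0.2 kcal/mol in acetonitrile and raises it by 0.4 kcal/mol in toluene: both count as about the same as in the gas phase. The two continuum models part most for toluene: SMD gives a barrier 0.7 kcal/mol higher than the conductor-like model. Keep the drawn atoms in view: the oxygen on C3 stays on C3 from left to right. Charges are IAO charges. The labelled atoms are C3, the carbonyl carbon, C7, the methylene carbon, C8, the diazo carbon, and N9 and N5, the two diazo nitrogens; at these atoms C7-C8 forms, C7-C3 and C8-N9 break, C3-C8 rises to a double bond and N9-N5 rises to a triple bond. Signs aside, the labelled atoms bear 0.35 e less charge at the transition state than at the reactant end of the path. Take 100 steps computed alike whose labelled atoms bear over 0.10 e less charge, signs aside, at the transition state: acetonitrile in the conductor-like model lowers the barrier in 31 of them, leaves it about the same in 36 and raises it in 33; this step is among the 36 with about the same barrier; in SMD acetonitrile leaves this step's barrier about the same. B3LYP-D3(BJ)/def2-SVP puts this step's gas-phase barrier too high: on the same geometries ωB97M-V/def2-TZVP gives 36.5 kcal/mol.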